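How high is the barrier when this ring leaves its resting shape? Turn to the drawing and you have your starting point. `CCOc1ccc2sc(S(C)(=O)=O)nc2c1NC(=O)CN[CH2:1][N:5]1[CH2:7][CH2:4][N:3]([C:8](OC(C)(C)C)=[O:6])[CH2:2][CH2:9]1` Follow the atoms C7-C4-N3-C2-C9-N5 around, and the bond from N5 back to C7 closes the ring. N3 and N5 face each other across it, linked by C4 and C7 along this edge and by C2 and C9 along that edge. All four ring carbons are plain methylene groups, and they carry nothing else. The step is a piperazine ring leaving its chair. Every figure you meet below comes from one calculation. OrbMol v2 (a neural network potential) provided energies and geometries. Now look at what sits on the ring. N3 carries the carbonyl carbon C8, which holds O6 and a tert-butoxy group, and together they make a carbamate. N5 carries the methylene C1, the first link of a long arm. That arm runs through a secondary amine, another methylene and an amide to a benzothiazole, which bears an ethoxy group and a methylsulfonyl group.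

What does the drawing leave open? Which shapes does the ring pass between? The two minima are a chair and a boat-like form. Where does the long arm stand at the outset? C1 on N5 is equatorial in the starting chair. Does the carbamate nitrogen pucker as the ring folds? The angle sum at N3 reads 360° at the saddle, against about 360° in the chair and about 360° in the boat-like form. Does the carbonyl turn out of line with that nitrogen? The departure from flat about N3-C8 measures about 0° at the transition state. And what about N5, at the far end of the ring? The angle sum at N5 reads 330° in the transition structure, against about 330° in the chair and about 335° in the boat-like form. The potential approximates ωB97M-V/def2-TZVPD. Now turn to the energies. Barriers count from the starting form, as gas-phase electronic energy. The ring must clear a 7.4 kcal/mol barrier. The barrier rests on one initial conformer. What lies on the far side of the pass? Counted from the start, the final form is 4.6 kcal/mol higher. And if the ring turns round there? It meets a return barrier of 2.8 kcal/mol. Where does the ring go after that? The inverted chair lies beyond this step and was not calculated.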